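Notes to self on a ring-opening step, told as a forecast and then the calculation. What the forecaster could see: the two drawn structures, the list of bonds that change, and the method that the answer was wanted for. What it could not see: any number of the calculation.

The step is `C[CH:5]1CCCN[C:8]1(O)[OH:2]>>C[CH2:5]CCCN[C:8](O)=[O:2]`. The reactant `C[CH:5]1CCCN[C:8]1(O)[OH:2]` is a six-membered ring in which C8 carries two hydroxyl groups and sits between the ring nitrogen and C5, and C5 carries a methyl group. The product `C[CH2:5]CCCN[C:8](=[O:2])O` is an open chain. Between the two pictures C8-C5 breaks, O2-H2 breaks and C5-H2 forms. C8-O2 is drawn single in the reactant and double in the product, so it rises to a double bond. The four reacting atoms O2, C8, C5 and H2 make up a ring of four atoms at the transition state.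

Now the reasoning. The forecaster reasoned that moving a hydrogen onto carbon within a four-atom arrangement should be costly. It reasoned that the carbon-carbon bond would have to stretch until C5 carried negative charge and C8 positive character. The second hydroxyl group and the ring nitrogen were expected to help at C8 by feeding lone-pair density into it. The forecaster thought that C5, as a secondary carbon, would do little for the charge building on it. The forecaster concluded that the barrier should be high. For the geometry it expected a carbon-carbon bond stretched well past its normal length and a hydrogen roughly between oxygen and carbon. The forecaster judged that a moderate release of energy and the demand for a long stretch would offset each other, so that the transition state should be central.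

Now what the calculation gives, geometry to begin with. The saddle point shows 2.31 Å for C8-C5 and 1.13 Å for O2-H2 and 1.59 Å for C5-H2 at the transition state. For what follows, the bond orders are of Wiberg's kind, in the IAO basis and the charges are IAO charges, at B3LYP-D3(BJ)/def2-SVP on the data set's geometries. On how far each bond has changed: C8-C5 has made 73% of its change in bond order at the transition state, and O2-H2 has made 45% of its change in bond order. For the new bond to hydrogen, C5-H2 has made 28% of its change in bond order. On the average, the three forming and breaking bonds have made 49% of their change in bond order on average. Comparing the breaking ring bond with the other two: C8-C5 is further along than O2-H2 at the transition state, and C8-C5 is further along than C5-H2 at the transition state. For the carbon-oxygen bond the calculation gives a C8-O2 bond order of 1.12 at the transition state. The charges I want to remember are -0.41 e on C5 and 0.60 e on C8.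

Convention for the energies: energies are given in electronic energy at B3LYP-D3/TZVP in the gas phase, unless something else is named, and a barrier is counted from the reactant as the data set optimised it on its own. The energies are the RGD1 data set's own, at B3LYP-D3/TZVP; the set assigned the saddle point to this reaction with a trained classifier and reports no path followed from it at a DFT level; bond orders and charges are ours, at B3LYP-D3(BJ)/def2-SVP on the data set's geometries. The data set lists this step in the opposite direction: the side told here as the reactant is the one that it lists as the product, and the barrier told here is counted from the data set's own energies of the saddle point and of that side.

For the climb the calculation gives a barrier in electronic energy at B3LYP-D3/TZVP in the gas phase (above the reactant as the data set optimised it on its own) that comes to 68.6 kcal/mol. Between the two sides it gives a -18.7 kcal/mol reaction energy in electronic energy at B3LYP-D3/TZVP in the gas phase (between the molecules of the two sides, each as the data set optimised it on its own). For the way back it gives an 87.3 kcal/mol reverse barrier in electronic energy at B3LYP-D3/TZVP in the gas phase (above the product as the data set optimised it on its own).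

Verdicts, item by item. On the barrier: the blind forecast of 68.0 kcal/mol for the barrier in electronic energy at B3LYP-D3/TZVP in the gas phase (above the reactant as the data set optimised it on its own) was 0.6 kcal/mol too low, which counts as a hit. On the ring bond: the blind forecast of 2.15 Å for C8-C5 at the transition state was 0.16 Å too short. On the new bond to hydrogen: the forecast of 1.45 Å for C5-H2 was 0.14 Å too short, which counts as a hit. On the look of the saddle point: the blind forecast that the transition state would be central holds: this is a central transition state.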